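`[cH:1]1[cH:8][cH:9][n:2][n:7][cH:6]1.CC(=O)O[CH:4]=[CH2:3]>>CC(=O)O[C@H:4]1[C@@H:6]2[CH:1]=[CH:8][C@@H:9]([N:2]=[N:7]2)[CH2:3]1`

`[cH:1]1[cH:8][cH:9][n:2][n:7][cH:6]1.c1ccc(C[CH:4]=[CH2:3])cc1>>c1ccc(C[C@@H:4]2[C@H:6]3[CH:1]=[CH:8][C@H:9]([N:2]=[N:7]3)[CH2:3]2)cc1`

Taken from left to right as drawn, each of the two reactions is a Diels-Alder reaction of an azine with an alkene or allene.

The single change between the two structures lies on C4: the acetoxy member bears an acetoxy group there, the benzyl member a benzyl group. On the left-hand side of each reaction stand two separate molecules. One is pyridazine, a six-membered ring of the atoms C1, C8, C9, N2, N7 and C6, with its two nitrogens adjacent; both members share it. The other is an alkene with the double bond C3-C4, in which C3 is a methylene end and C4 bears the group. On the right-hand side of each reaction stands one bicyclic molecule, in which the bridgeheads C6 and C9 are joined by three bridges of two atoms each: C1-C8, N2-N7 and C3-C4. Two bonds form, C9-C3 and C6-C4. No connection between two atoms is lost, and other bonds change in order: C3-C4 drops to a single bond, N2-N7 and C1-C8 each rise to a double bond, and C9-N2, N7-C6, C8-C9 and C1-C6 each drop to a single bond. In the acetoxy member, an oxygen atom joins the group to C4, with the carbonyl carbon one atom removed from C4. In the benzyl member, a methylene carbon joins the group to C4, with the phenyl ring one atom removed from C4. On both sides of both reactions, the group sits directly on C4, an atom whose bonds change.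

The structures of reactants and products were optimised once, in the gas phase, and both media use them; right-hand side less left-hand side, taken between the separate, relaxed molecules of the two sides: that is either member's reaction energy; only the medium changes; the reaction energies stay electronic and at B3LYP-D3(BJ)/def2-SVP; lower means further towards the negative; at 1.0 kcal/mol or less apart, two reaction energies are too close to call. The reaction energies in the gas phase are -9.0 kcal/mol (the acetoxy member) and -10.7 kcal/mol (the benzyl member): a difference of 1.7 kcal/mol, and the benzyl member lies lower. In a conductor-like polarizable continuum model of acetonitrile the reaction energy of the acetoxy member is -5.9 kcal/mol and that of the benzyl member -7.1 kcal/mol; the difference comes to 1.2 kcal/mol, and the lower value belongs to the benzyl member. The difference, the benzyl member's reaction energy less the acetoxy member's, is what a formal exchange would cost or give: the benzyl member's reaction forwards together with the acetoxy member's backwards. From the gas phase to the conductor-like model of acetonitrile, +3.1 kcal/mol is the shift of the acetoxy member's reaction energy and +3.6 kcal/mol that of the benzyl member's; the difference was -1.7 kcal/mol and becomes -1.2 kcal/mol: a change of 0.5 kcal/mol. From 277 reactions of this class 319 pairs were formed and counted: the median sizes are 1.5 kcal/mol for the shift of a reaction energy and 0.7 kcal/mol for the change of a difference; in eight pairs out of ten the change stays at 1.3 kcal/mol or less; of 233 pairs with a lower member in the gas phase, that member is still the lower in the conductor-like model of acetonitrile in 207, the other one in none, and the call is too close in 26; this pair is one of the pairs counted for the class. For a pair of the class that was not counted, estimate the difference in the conductor-like model of acetonitrile by the one in the gas phase; eight times out of ten the two lie within 1.3 kcal/mol; in 207 of the 233 ranked pairs the lower member stays the same; one reaction energy alone shifts by 1.5 kcal/mol in the median, at least double the 0.7 kcal/mol of a difference; the accuracy of the continuum model is not what these counts test. Carried over unchanged, this pair's difference would be off by 0.5 kcal/mol, within the 1.3 kcal/mol allowed; the ranking is the same both times: the benzyl member lies lower in the gas phase and in the conductor-like model of acetonitrile.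

How often such an estimate holds was counted on some computed cases of the class; for further cases it may hold less often.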